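`C[C:3](Cl)=[CH2:7].N#Cc1cccc([C:1](=[O:5])[O:10][OH:8])c1>>C[C@:3]1(Cl)[CH2:7][O:8]1.N#Cc1cccc([C:1]([OH:5])=[O:10])c1`

`C[C:3](CO)=[CH2:7].N#Cc1cccc([C:1](=[O:5])[O:10][OH:8])c1>>C[C@@:3]1(CO)[CH2:7][O:8]1.N#Cc1cccc([C:1]([OH:5])=[O:10])c1`

The two reactions shown share their class: either one, taken from left to right as drawn, is an epoxidation of an alkene by a peracid (the Prilezhaev reaction).

The chloro member and the hydroxymethyl member have the same peracid on the left-hand side, a benzene ring bearing a cyano group and the peracid group, and the same carboxylic acid on the right-hand side. Beside the peracid stands an alkene in which the methylene carbon C7 is doubly bonded to C3, and C3 also carries a methyl group and the group that varies. Beside the carboxylic acid stands an epoxide. Its ring has three members. The right-hand side has three bonds that the left-hand side lacks: C7-O8, C3-O8 and H8-O5. O8-H8 and O8-O10 are gone. C7-C3 drops to a single bond, C1-O5 drops to a single bond, and O10-C1 rises to a double bond. The one group that is changed stands on C3 on each side: a chlorine atom in the chloro member, a hydroxymethyl group in the hydroxymethyl member. On the left-hand side, C3 is an alkene carbon; on the right-hand side, it is a ring carbon bonded to O8 and C7. The chlorine atom is therefore bonded directly to an atom whose bonds change. In the hydroxymethyl group, the carbon is bonded directly to C3, and the oxygen stands one carbon away from it.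

Both reaction energies are defined alike: the difference between the separate, relaxed molecules of the two sides, with the left-hand side subtracted; a difference of 1.0 kcal/mol or less is too close to call; above that, the lower reaction energy is the more negative or less positive one; what is compared throughout is the electronic reaction energy in the gas phase; the four numbers rest on the structures optimised at B3LYP-D3(BJ)/def2-SVP.

At B3LYP-D3(BJ)/def2-SVP the reaction energy of the chloro member is -50.1 kcal/mol and that of the hydroxymethyl member -53.8 kcal/mol: a difference of 3.7 kcal/mol, and the hydroxymethyl member lies lower.

The reaction energies at ωB97M-V/def2-TZVP are -51.7 kcal/mol (the chloro member) and -54.9 kcal/mol (the hydroxymethyl member): a difference of 3.2 kcal/mol, and the hydroxymethyl member lies lower.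

The difference, the hydroxymethyl member's reaction energy less the chloro member's, is what a formal exchange would cost or give: the hydroxymethyl member's reaction forwards together with the chloro member's backwards.

From B3LYP-D3(BJ)/def2-SVP to ωB97M-V/def2-TZVP, -1.6 kcal/mol is the shift of the chloro member's reaction energy and -1.1 kcal/mol that of the hydroxymethyl member's; the difference was -3.7 kcal/mol and becomes -3.2 kcal/mol: a change of 0.5 kcal/mol.

The count for this class covers 756 pairs built from 492 reactions: this change of level shifts a reaction energy by 1.8 kcal/mol and the difference within a pair by 0.2 kcal/mol, median sizes; in eight pairs out of ten the difference changes by at most 0.5 kcal/mol; ranking is possible at B3LYP-D3(BJ)/def2-SVP for 418 pairs: at ωB97M-V/def2-TZVP the ranking comes out the same in 390, opposite in none, too close to call in 28; the pairs counted for the class include this pair.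

Given a further pair from this class, estimate the difference at ωB97M-V/def2-TZVP by the one at B3LYP-D3(BJ)/def2-SVP; eight times out of ten the two lie within 0.5 kcal/mol; in 390 of the 418 ranked pairs the lower member stays the same; a difference changes by 0.2 kcal/mol in the median, a reaction energy on its own shifts by 1.8 kcal/mol: at least twice as much; what is measured is the change of level, not the error of either level.

For this pair the rule is off by 0.5 kcal/mol, a miss within the 0.5 kcal/mol that covers eight pairs in ten; the ranking is the same both times: the hydroxymethyl member lies lower at B3LYP-D3(BJ)/def2-SVP and at ωB97M-V/def2-TZVP.

How often such an estimate holds was counted on some computed cases of the class; for further cases it may hold less often.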